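Faced with `O=[c:1]1[o:2][n:8][c:4](-[c:9]2ccc(-c3c(F)c(F)c(F)c(F)c3F)o2)[o:3]1>>O=[C:1]=[O:2].Fc1c(F)c(F)c(-c2cc[c:9]([N:8]=[C:4]=[O:3])o2)c(F)c1F`, the forecaster thought of the nitrogen-oxygen bond as the weak point of the ring.

As drawn, from left to right, this step is a loss of carbon dioxide from a dioxazolone to an isocyanate (the Lossen type).

What does the drawing require? The ring as drawn has five atoms: C1, O2, N8, C4 and O3. C1 carries a carbonyl oxygen outside the ring, and C4 carries the furan through C9. A pentafluorophenyl ring stands at the other end of the furan. In the drawing C9-N8 forms, while C9-C4, N8-O2 and C1-O3 break. C1 thus leaves with O2 and its carbonyl oxygen as carbon dioxide, and the furan ends up on the nitrogen of the isocyanate.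

What should the transition state look like? The forecaster reasoned that the stretching of N8-O2 would trigger the event and create an electron-deficient nitrogen for the furan to migrate to. That cleavage should be well advanced at the transition state. C9 should sit bridged between C4 and N8, with its old bond to C4 stretched but unbroken and its new bond to N8 still long. The forecaster judged that the transition state would stand near the middle of the path, with nitrogen-oxygen cleavage leading and the migration lagging.

What should set the height of the barrier? The forecaster argued that the furan would push electron density toward the nitrogen and lower the barrier. The pentafluorophenyl ring should blunt that push through conjugation, but it was expected to add only a modest amount from its remote position. The forecaster concluded that the weak bond, the donor migrant and a strongly favourable fragmentation would together fix the height.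

How far has C9-C4 stretched at the saddle point? The optimised structure goes from C9-C4 at 1.44 Å at the reactant end of the path to C9-C4 at 1.49 Å at the transition state. The forecast of 1.75 Å for C9-C4 is 0.26 Å longer than the calculated value.

And N8-O2, the bond at the centre of the forecast? The calculated path goes from N8-O2 at 1.40 Å at the reactant end of the path to N8-O2 at 1.93 Å at the transition state. The forecast of 1.95 Å for N8-O2 is 0.02 Å longer than the calculated value and counts as a hit.

What of the other two bonds? The ring bond C1-O3 runs from C1-O3 at 1.39 Å at the reactant end of the path to C1-O3 at 2.03 Å at the transition state. On the forming side the structure has C9-N8 at 2.09 Å, set against C9-N8 at 1.36 Å at the product end of the path.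

Which motions carry the crossing? The saddle point has a single imaginary frequency of 443i cm-1. In that mode, N8-O2 makes up 43% of the stretching of the four forming and breaking bonds in the imaginary mode, and C1-O3 makes up 36% of the stretching of the four forming and breaking bonds in the imaginary mode. C9-N8 makes up 22% of the stretching of the four forming and breaking bonds in the imaginary mode, and C9-C4 makes up 0% of the stretching of the four forming and breaking bonds in the imaginary mode.

By bond order is meant the Wiberg bond order in the IAO basis, by charge the IAO charge, at B3LYP-D3(BJ)/def2-SVP. How far has each bond come by that measure? In the ring, the saddle point has a bond order of 0.36 for N8-O2 at the transition state and a bond order of 0.25 for C1-O3. Around the furan carbon stand a bond order of 0.20 for C9-N8 and a bond order of 0.89 for C9-C4. N8-O2 has made 64% of its change in bond order, and C1-O3 has made 74% of its change in bond order. C9-N8 has made 17% of its change in bond order, and C9-C4 has made 18% of its change in bond order. On average the four forming and breaking bonds stand at 43% of their change in bond order. The four bonds give a synchronicity of 0.60 at the transition state. The blind forecast that the transition state would be central holds: this is a central transition state. In the calculation, the path runs in one stage.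

How high is the climb? Unless the sentence names something else, read every energy as electronic energy at ωB97X-D/def2-SVP on geometries from B3LYP-D3(BJ)/def2-SVP in the gas phase and every barrier as measured from the reactant at its lowest located minimum. The calculation sets the whole step at a reaction energy of -43.5 kcal/mol at ωB97X-D/def2-SVP//B3LYP-D3(BJ)/def2-SVP in the gas phase, in electronic energy, between the separate, relaxed molecules of the two sides. The saddle point comes with a barrier of 47.4 kcal/mol at ωB97X-D/def2-SVP//B3LYP-D3(BJ)/def2-SVP in the gas phase, in electronic energy, above the reactant at its lowest located minimum. The blind forecast of 31.0 kcal/mol for the barrier in electronic energy above the reactant at its lowest located minimum at ωB97X-D/def2-SVP//B3LYP-D3(BJ)/def2-SVP in the gas phase lies 16.4 kcal/mol under the calculated value.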